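The reaction as drawn is `Cl[C:8]([CH:6]=[CH2:2])=[CH2:9].COC(=O)[C:7](F)=[CH2:4]>>COC(=O)[C@:7]1(F)[CH2:9][C:8](Cl)=[CH:6][CH2:2][CH2:4]1`. The diene `[CH2:2]=[CH:6][C:8](=[CH2:9])Cl` has a chlorine on C8, and its two ends are C2 and C9. The partner `[CH2:4]=[C:7](F)C(=O)OC` carries the ester group and a fluorine on C7, while its other alkene carbon, C4, is a bare methylene end. In the bromo member the partner is `[CH2:4]=[C:7](Br)C(=O)OC`: bromine stands on C7 in place of fluorine, and every other atom stays as it was. The group that varies sits directly on an atom that takes up a new bond. C2-C4 and C9-C7 are the two bonds that form, and a ring of six atoms closes, with C7 as a ring carbon bearing both the halogen and the ester group.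

The forecaster reasoned that fluorine would donate its lone pairs into the alkene and leave it less electrophilic. It also thought that these compact lone pairs would repel the electrons of the diene. The forecaster pictured bromine as weakly donating and polarizable. It argued that bromine could stabilise partial radical or anionic character on C7 and would attract the diene through its soft electron cloud. Fluorine should gain some stabilisation on moving to a saturated carbon, and that should narrow the difference. The forecaster concluded that the bromo member would have the lower barrier and guessed the size of the gap.

Barriers are counted from the separated molecules; unless something else is named they are given in electronic energy, in the gas phase, at ωB97M-V/def2-TZVP//B3LYP-D3(BJ)/def2-SVP. The members are compared by their exo transition states, and the endo ones are left out. On the direction of the difference, the blind forecast that the bromo member would have the lower barrier holds: the barrier in electronic energy above the separated molecules at ωB97M-V/def2-TZVP//B3LYP-D3(BJ)/def2-SVP in the gas phase for the fluoro member, 19.4 kcal/mol, is higher than that for the bromo member, 18.1 kcal/mol. The blind forecast of 1.5 kcal/mol for the gap by which the bromo member would lie below the other, both barriers taken in electronic energy above the separated molecules at ωB97M-V/def2-TZVP//B3LYP-D3(BJ)/def2-SVP in the gas phase, came out 0.2 kcal/mol too large, which counts as a hit. Set member against member, the barrier in electronic energy above the separated molecules at ωB97M-V/def2-TZVP//B3LYP-D3(BJ)/def2-SVP in the gas phase of the bromo member lies 1.3 kcal/mol below that of the fluoro member.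

The halogen stands on C7. The next bond to ask about is C9-C7. C9-C7 at the transition state of the fluoro member, 2.42 Å, is shorter than that bond at the transition state of the bromo member, 2.50 Å. For C2-C4, joining the methylene ends, C2-C4 at the transition state of the fluoro member, 2.13 Å, is longer than that bond at the transition state of the bromo member, 2.07 Å. Within each member the two forming bonds stand side by side: C9-C7 at the transition state of the fluoro member, 2.42 Å, is longer than C2-C4, 2.13 Å, and C9-C7 at the transition state of the bromo member, 2.50 Å, is longer than C2-C4, 2.07 Å. Distances give one view of how far the bonds have come. For a second view, by bond order is meant the Wiberg bond order in the IAO basis, at B3LYP-D3(BJ)/def2-SVP. The mean share of their change in bond order that the two forming bonds have made at the transition state of the fluoro member, 34%, and that at the transition state of the bromo member, 35%, are about the same. In the bromo member, C2-C4 is further along than C9-C7 at the transition state of the bromo member. The transition state is early in both members. How evenly the two bonds change is a further question, and here the synchronicity at the transition state of the bromo member, 0.71, is smaller than that at the transition state of the fluoro member, 0.77.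

The step ends in the ring products `COC(=O)[C@@]1(F)CCC=C(Cl)C1` and `COC(=O)[C@@]1(Br)CCC=C(Cl)C1`. Between these and the starting molecules, the reaction energy in electronic energy between the separate, relaxed molecules of the two sides at ωB97M-V/def2-TZVP//B3LYP-D3(BJ)/def2-SVP in the gas phase for the fluoro member, -50.3 kcal/mol, and that for the bromo member, -51.2 kcal/mol, are about the same. For comparison, the barrier in electronic energy above the separated molecules at B3LYP-D3(BJ)/def2-SVP in the gas phase for the bromo member, 11.3 kcal/mol, is lower than that for the fluoro member, 13.0 kcal/mol.

Does the barrier go along with the C9-C7 distance at the transition state?

In this pair the lower barrier in electronic energy above the separated molecules at ωB97M-V/def2-TZVP//B3LYP-D3(BJ)/def2-SVP in the gas phase goes with the longer C9-C7 distance at the transition state.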